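A: In `C/[C:2]([CH3:10])=[CH:9]/[CH-:1][N+:7]#[C:3]c1ccncc1>>C[C:2](=[CH2:10])/[CH:9]=[CH:1]\[N:7]=[CH:3]\c1ccncc1`, H10-C3 has to form and H10-C10 has to break.

B: H10 starts on C10, one of the two methyl carbons on C2, and ends on C3, the carbon that carries the pyridine ring. How many atoms lie along that route?

A: Counting along the chain C10, C2, C9, C1, N7, C3 gives six atoms. As drawn, from left to right, this step is a [1,6] shift of hydrogen from a methyl group, cis to the dipole on the far carbon of the vinyl group, to the nitrile carbon of a C-vinyl nitrile ylide, giving a 2-azatriene.

B: What else changes in the drawing?

A: C10-C2 rises to a double bond, C9-C1 rises to a double bond, and C2-C9 drops to a single bond. The triple bond at the nitrile carbon becomes a double bond in the drawing. The formal minus charge on C1 and the formal plus charge on N7 are gone from the product, which is drawn neutral.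

B: Which structures carry the energies?

A: The saddle point and the minima on both sides were optimised at B3LYP-D3(BJ)/def2-SVP in the gas phase. Each further level is a single point on those structures.

B: The questions are open, then. How high is the barrier, what is the reaction energy, and how far does each level shift the barrier?

A: Start with the level of the structures. The setting, unless another is named: electronic energy, B3LYP-D3(BJ)/def2-SVP, the gas phase, with a barrier measured from the reactant at its lowest located minimum. The hydrogen shift faces a barrier that comes to 12.8 kcal/mol in electronic energy above the reactant at its lowest located minimum at B3LYP-D3(BJ)/def2-SVP in the gas phase. Beside it stands a reaction energy of -24.7 kcal/mol in electronic energy between the reactant and the product, each at its lowest located minimum at B3LYP-D3(BJ)/def2-SVP in the gas phase.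

B: And B3LYP/def2-SVP, with the dispersion term taken off?

A: The single point there shows a barrier that comes to 15.7 kcal/mol in electronic energy above the reactant at its lowest located minimum at B3LYP/def2-SVP//B3LYP-D3(BJ)/def2-SVP in the gas phase. For the whole step it shows a reaction energy of -23.2 kcal/mol in electronic energy between the reactant and the product, each at its lowest located minimum at B3LYP/def2-SVP//B3LYP-D3(BJ)/def2-SVP in the gas phase. At B3LYP-D3(BJ)/def2-SVP, in electronic energy, the D3(BJ) dispersion term lowers the barrier, counted from the reactant at its lowest located minimum, by 2.9 kcal/mol.

B: Now keep the dispersion term and change the basis set. What does B3LYP-D3(BJ)/6-31G(d) give?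

A: This single point yields a barrier that comes to 12.7 kcal/mol in electronic energy above the reactant at its lowest located minimum at B3LYP-D3(BJ)/6-31G(d)//B3LYP-D3(BJ)/def2-SVP in the gas phase. The step then carries a reaction energy of -26.1 kcal/mol in electronic energy between the reactant and the product, each at its lowest located minimum at B3LYP-D3(BJ)/6-31G(d)//B3LYP-D3(BJ)/def2-SVP in the gas phase. With B3LYP-D3(BJ)/def2-SVP as the reference, B3LYP-D3(BJ)/6-31G(d)//B3LYP-D3(BJ)/def2-SVP moves the barrier, counted from the reactant at its lowest located minimum, by no more than 0.1 kcal/mol, in electronic energy in the gas phase: the two values count as about the same.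

B: One single point remains. What does ωB97X-D/def2-SVP give?

A: The hydrogen shift there meets a barrier that comes to 13.3 kcal/mol in electronic energy above the reactant at its lowest located minimum at ωB97X-D/def2-SVP//B3LYP-D3(BJ)/def2-SVP in the gas phase. Reactant and product are separated by a reaction energy of -25.6 kcal/mol in electronic energy between the reactant and the product, each at its lowest located minimum at ωB97X-D/def2-SVP//B3LYP-D3(BJ)/def2-SVP in the gas phase. With B3LYP-D3(BJ)/def2-SVP as the reference, ωB97X-D/def2-SVP//B3LYP-D3(BJ)/def2-SVP moves the barrier, counted from the reactant at its lowest located minimum, by no more than 0.5 kcal/mol, in electronic energy in the gas phase: the two values count as about the same.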